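In `COCC[C:4](C)=[O+:7][BH3-:9]>>COCC[C@@H:4](C)[O:7][BH2:9]`, H9-C4 has to be made and B9-H9 has to be broken.

As drawn, from left to right, this step is a hydride shift from boron to carbon in the Lewis adduct of a borane and a carbonyl compound.

What else changes between the two drawings? H9 passes from B9 to C4, and C4-O7 drops to a single bond.

What sits at the reacting atoms in the reactant? C4 bears a methyl group and a two-carbon chain ending in a methoxy group, and it is double-bonded to O7. O7 carries a formal positive charge and is joined to B9. B9 carries a formal negative charge and three hydrogens, H9 among them.

What sits there in the product? C4 bears the former H9, the methyl group, the chain and O7, and it is drawn as a stereocentre. O7 joins C4 to B9, and both O7 and B9 are drawn with no formal charge. B9 bears two hydrogens.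

Every structure stays as optimised in the gas phase; a solvent model changes the energy alone; every barrier is taken from the reactant at its lowest located minimum; the level is B3LYP-D3(BJ)/def2-SVP throughout, and the kind of energy is electronic.

For this step a barrier of 17.4 kcal/mol in the gas phase stands beside one of 18.6 kcal/mol in a conductor-like polarizable continuum model of toluene: a change of +1.2 kcal/mol.

With 257 steps of this class counted, this change of medium moves the barrier by +1.5 kcal/mol in the median; +1.1 kcal/mol to +1.9 kcal/mol covers eight of ten steps; this step is one of the counted; it lies within that span.

As for a further step of this class, add 1.5 kcal/mol to its barrier in the gas phase to estimate the one in the conductor-like model of toluene, in most cases within 0.4 kcal/mol, the span's greatest distance from the median; the margin is on the shift alone, not on how true the continuum model is.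

Carried out on this step, the rule gives 17.4 kcal/mol plus 1.5 kcal/mol, that is 18.9 kcal/mol; the calculation in the conductor-like model of toluene gives 18.6 kcal/mol, a distance of 0.3 kcal/mol, inside the margin; without the 1.5 kcal/mol of the rule the gap is 1.2 kcal/mol.

How often such an estimate holds was counted on some computed cases of the class; for further cases it may hold less often.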